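Take the drawing and read off the groups on and around the reacting atoms: `C[C:6]1=[C:2](C=O)[C@H:9]2CC[C@@H:3]1[C:4]2=[O:8]>>C[C:6]1=[CH:3]CC[CH:9]=[C:2]1C=O.[C-:4]#[O+:8]`. As drawn, from left to right, this step is a cheletropic loss of carbon monoxide from a cyclic ketone to a diene.

What do you see on the left? You see a bicyclic ketone with seven ring carbons, joined by three bridges between two bridgehead carbons. Two of those bridges make up a six-membered ring. The third bridge is one atom long: the carbonyl carbon C4, double-bonded to O8. Its two ring neighbours are the bridgeheads C9 and C3, and each of these carries one hydrogen. A second bridge, two methylene carbons, links C9 to C3, and neither methylene takes part in any bond change.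

And the last bridge? It is the double bond C2-C6. C2 stands next to C9 and bears a formyl group. C6 stands next to C3 and bears a methyl group. So the two bridgeheads have different neighbours: C9 sits beside the formyl-bearing carbon, C3 beside the methyl-bearing one.

Which bonds change? Two bonds break, C9-C4 and C3-C4, and C4 leaves with O8 as `[C-:4]#[O+:8]`. The double bond C4-O8 of the ketone is now the triple bond of that small molecule. What is left behind? It is the diene `C[C:6]1=[CH:3]CC[CH:9]=[C:2]1C=O`, and what is new in it is the pair of double bonds C9-C2 and C6-C3, joined through C2-C6, which drops to a single bond. C9 and C3 each keep their hydrogen, C2 keeps the formyl group, and C6 keeps the methyl group.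

Both barriers are electronic energies in the gas phase, counted from the reactant at its lowest located minimum, on geometries from B3LYP-D3(BJ)/def2-SVP. Between B3LYP-D3(BJ)/def2-SVP and B3LYP-D3(BJ)/def2-TZVP this step's barrier moves by -2.3 kcal/mol: from 34.3 kcal/mol to 32.0 kcal/mol. In its class, 378 steps computed alike, the same change comes to -3.5 kcal/mol in the median and to between -4.0 kcal/mol and -2.7 kcal/mol in eight of ten: this step lies over the upper end of that span. What to allow for on a next step of this class computed alike: 0.8 kcal/mol around the barrier at B3LYP-D3(BJ)/def2-SVP with the class's median added, as in eight of ten or more of these steps. Tried on this step: 30.8 kcal/mol expected, 32.0 kcal/mol found at B3LYP-D3(BJ)/def2-TZVP: off by 1.2 kcal/mol, outside the allowance.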